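The forecaster looked at `FC(F)[CH2:1][OH:7].COc1ccccc1[N:3]=[CH2:4]>>FC(F)[CH:1]=[O:7].COc1ccccc1[NH:3][CH3:4]`. It thought that the absence of a catalyst or metal should count against the step.

As drawn, from left to right, this step is an uncatalysed transfer of two hydrogens from an alcohol to an imine. Partner A is `[OH:7][CH2:1]C(F)F`, which bears C1, H7, O7 and H1, and partner B is `[CH2:4]=[N:3]c1ccccc1OC`, which bears N3 and C4. C1 carries the difluoromethyl group, O7 and H1. N3 carries the aryl ring, whose ortho position bears a methoxy group, and N3 is doubly bonded to the methylene end C4. H1 has to go from C1 to C4, and H7 has to go from O7 to N3. So H1-C1 and O7-H7 break, H1-C4 and H7-N3 form, C1-O7 rises to a double bond and C4-N3 drops to a single bond.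

The forecaster reasoned that the difluoromethyl group should make the hydroxyl hydrogen more acidic and ease the proton part. It reasoned that the same group should make H1 a much poorer hydride donor. The methoxy group should feed some density into N3 and make it a better proton acceptor. The forecaster judged the hydride part to be the hard component, and it expected the fluorines to make that part harder still. The alcohol was thought to be acidic and the nitrogen basic, so the proton part should run somewhat ahead of the hydride part. H7 was expected to stand roughly midway between O7 and N3, with the forming bond to nitrogen slightly longer than the breaking bond to oxygen. The forecaster expected an overall energy change close to thermoneutral or mildly uphill, so the transition state should lie near the middle of the path.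

Now the calculation. The path has a single stage, and the saddle point has a single imaginary frequency of 830i cm-1. A note for the energies: unless something else is named, barriers are counted from the complex of the two partners and given in electronic energy, in the gas phase, at ωB97M-V/def2-TZVP//B3LYP-D3(BJ)/def2-SVP.

How far apart do the two ends of the path lie? The calculation has a reaction energy of 2.1 kcal/mol at ωB97M-V/def2-TZVP//B3LYP-D3(BJ)/def2-SVP in the gas phase, in electronic energy, between the minima at the two ends of the path.

And how high is the barrier? On the geometries optimised at B3LYP-D3(BJ)/def2-SVP, the saddle point's and those of the minima on both sides, the barrier in electronic energy above the complex of the two partners in the gas phase comes to 31.1 kcal/mol at B3LYP-D3(BJ)/def2-SVP, 31.7 kcal/mol at B3LYP-D3(BJ)/6-31G(d), 36.0 kcal/mol at M06-2X/6-31G(d), 29.9 kcal/mol at PBE0-D3(BJ)/def2-TZVP and 36.0 kcal/mol at ωB97M-V/def2-TZVP. The blind forecast of 33.0 kcal/mol for the barrier in electronic energy above the complex of the two partners at ωB97M-V/def2-TZVP//B3LYP-D3(BJ)/def2-SVP in the gas phase was 3.0 kcal/mol too low.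

Next, the geometry around H7. On the oxygen side the path begins with an O7-H7 distance of 0.99 Å at the reactant end of the path and reaches an O7-H7 distance of 1.48 Å at the transition state. The forecast of 1.18 Å for O7-H7 was 0.30 Å too short. On the nitrogen side, the path ends with an H7-N3 distance of 1.01 Å at the product end of the path, and the saddle point has an H7-N3 distance of 1.10 Å at the transition state. The forecast of 1.28 Å for H7-N3 was 0.18 Å too long.

Then the carbon-bound hydrogen. The optimised saddle point holds H1 between the two carbons, with an H1-C1 distance of 1.27 Å and an H1-C4 distance of 1.55 Å.

What does it cost to bring the two partners into this shape? The electronic distortion energy of partner A at B3LYP-D3(BJ)/def2-SVP in the gas phase, 76.1 kcal/mol, is larger than that of partner B, 7.2 kcal/mol. Opposite that stands an electronic interaction energy of -68.5 kcal/mol between the two distorted partners at the transition state at B3LYP-D3(BJ)/def2-SVP in the gas phase. For the frontier orbitals, the gap from the HOMO of partner A to the LUMO of partner B at B3LYP-D3(BJ)/def2-SVP, 6.8 eV, is smaller than the gap from the HOMO of partner B to the LUMO of partner A at B3LYP-D3(BJ)/def2-SVP, 7.3 eV.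

Now the electronic picture at the saddle point. Bond orders are Wiberg bond orders in the IAO basis and charges are IAO charges, at B3LYP-D3(BJ)/def2-SVP. For charge between the partners, partner B has given up 0.09 e of charge at the transition state, and partner A has taken up 0.09 e of charge at the transition state. The two bonds between heavy atoms appear as C1-O7 with a bond order of 1.31 at the transition state and C4-N3 with a bond order of 1.42.

How far have the four drawn bonds come? Around H7, O7-H7 has covered 71% of the way to its product bond order, and H7-N3 has covered 69% of the way to its product bond order. Around H1, H1-C1 has covered 36% of the way to its product bond order, and H1-C4 has covered 33% of the way to its product bond order. On average the four forming and breaking bonds stand at 52% of their change in bond order.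

The blind forecast that the transition state would be central holds: this is a central transition state.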